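I start at the reactant end of the path and read the two partners as drawn. The whole step is `[CH:5]#[N+:2][NH-:7].CC(=O)N(C)C[C:3]#[CH:1]>>CC(=O)N(C)C[c:3]1[nH:7][n:2][cH:5][cH:1]1`. The step drawn here, read from left to right, is a 1,3-dipolar cycloaddition of a nitrile imine to an alkyne.

One partner is `[CH:5]#[N+:2][NH-:7]`. I see a chain of three heavy atoms: C5, N2, N7. C5 carries one hydrogen and is joined to N2 by a triple bond. N2 carries the formal positive charge. N7 carries the formal negative charge and one hydrogen.

The other partner is `CC(=O)N(C)C[C:3]#[CH:1]`. Its triple bond joins C3 and C1. C1 carries one hydrogen. C3 carries a methylene group, and this methylene is bonded to the amide nitrogen, which also bears a methyl group and an acetyl group.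

Now the right-hand side: `CC(=O)N(C)C[c:3]1[nH:7][n:2][cH:5][cH:1]1`. I count its ring: C3, N7, N2, C5, C1. That makes five atoms. N2 is bonded to N7 and C5. C1 is bonded to C5 and C3. C3 is bonded to C1 and N7, and it still carries the methylene arm. N7 still carries its hydrogen.

So I commit to the atom map. Two bonds form: C5-C1 and N7-C3. N2 gains no new partner. C5-N2 is drawn as a triple bond on the left and as a ring bond on the right. The same goes for C1-C3. The amide group plays no part in the drawn change.

I need two conventions now. Bond orders are Wiberg bond orders in the IAO basis. For the energies, the level is B3LYP-D3(BJ)/def2-SVP in the gas phase, the energies are given in electronic energy and a barrier is counted from the complex of the two partners, unless something else is named.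

On the path I look at the pair C5 and C1, and at the pair N7 and C3. The point at 3% of the stretch of the path in which the bonds change has an electronic energy at B3LYP-D3(BJ)/def2-SVP in the gas phase of 9.0 kcal/mol above the complex of the two partners, with 2.58 Å for C5-C1 (bond order 0.09), 2.60 Å for N7-C3 (0.07).

Where does the transition state lie? At the transition state the two forming bonds stand, on average, at 16% of their change in bond order; under 40% counts as early and over 60% as late, so it is early; the per cent of the stretch measures something else, the place on the way. The path has a single stage.

How high is the transition state? The calculation gives an 11.7 kcal/mol barrier in electronic energy above the complex of the two partners at B3LYP-D3(BJ)/def2-SVP in the gas phase. Right beside it stands a 13.0 kcal/mol barrier in electronic energy above the complex of the two partners at ωB97M-V/def2-TZVP//B3LYP-D3(BJ)/def2-SVP in the gas phase.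

I return to C5-C1 and N7-C3, the two bonds of the new ring. The point at 77% of the stretch of the path in which the bonds change has an electronic energy at B3LYP-D3(BJ)/def2-SVP in the gas phase of 53.6 kcal/mol below the complex of the two partners, with 1.55 Å for C5-C1 (bond order 1.09), 1.81 Å for N7-C3 (0.90).

At 77% of that stretch the path is not yet at its end: the energy there lies 50.9 kcal/mol above the minimum at the product end of the path. The step has a -104.5 kcal/mol reaction energy in electronic energy between the minima at the two ends of the path at B3LYP-D3(BJ)/def2-SVP in the gas phase.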